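Start with what the drawing can vouch for: `CCC[C:5]([C:8](C)=[CH2:6])=[N+:2]=[N-:1]>>CCC[C:5]1=[C:8](C)[CH2:6][N:1]=[N:2]1`. C5 carries a propyl chain and the diazo group, whose inner nitrogen N2 holds a formal positive charge and whose terminal nitrogen N1 holds a formal negative one. Next to C5 stands C8, which bears a methyl group and a double bond to the methylene end C6. On the right, C6-N1 forms, C8-C5 rises to a double bond, and C6-C8 and C5-N2 each drop to a single bond. N1 and N2 carry no formal charge there. The drawn product holds a ring of five atoms. The step drawn here, read from left to right, is a 1,5-electrocyclisation of a vinyldiazo compound to a 3H-pyrazole.

None of that says what the closure costs. What has to be known? How high is the barrier, and how high in what: which energy, counted from which structure, at which level, in which medium? Those choices come ahead of the number. The setting, unless another is named: electronic energy, ωB97M-V/def2-TZVP//B3LYP-D3(BJ)/def2-SVP, the gas phase, with a barrier measured from the reactant at its lowest located minimum. The saddle point of this closure carries a 25.7 kcal/mol barrier at ωB97M-V/def2-TZVP//B3LYP-D3(BJ)/def2-SVP in the gas phase, in electronic energy, above the reactant at its lowest located minimum.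

Does that figure belong to the saddle point, or to the method that priced it? The test is to keep the structures and change the level. One set of structures, the saddle point and the minima on both sides as optimised at B3LYP-D3(BJ)/def2-SVP, gives a barrier in electronic energy above the reactant at its lowest located minimum in the gas phase of 25.3 kcal/mol at B3LYP-D3(BJ)/def2-SVP, 23.9 kcal/mol at B3LYP/6-31G(d), 28.5 kcal/mol at M06-2X/6-311+G(d,p), 25.0 kcal/mol at PBE0-D3(BJ)/def2-TZVP and 25.7 kcal/mol at ωB97M-V/def2-TZVP. Which way does each level move the figure, held against the level that made the geometries? Three levels can be put to that test. Set against B3LYP-D3(BJ)/def2-SVP, B3LYP/6-31G(d)//B3LYP-D3(BJ)/def2-SVP lowers the barrier, counted from the reactant at its lowest located minimum, by 1.4 kcal/mol; both barriers are in electronic energy in the gas phase. Next, set against B3LYP-D3(BJ)/def2-SVP, M06-2X/6-311+G(d,p)//B3LYP-D3(BJ)/def2-SVP raises the barrier, counted from the reactant at its lowest located minimum, by 3.2 kcal/mol; both barriers are in electronic energy in the gas phase. Then, set against B3LYP-D3(BJ)/def2-SVP, PBE0-D3(BJ)/def2-TZVP//B3LYP-D3(BJ)/def2-SVP moves the barrier, counted from the reactant at its lowest located minimum, by 0.3 kcal/mol: the two values count as about the same; both barriers are in electronic energy in the gas phase.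

A sceptic still asks about the medium. Does the barrier stay put once the gas phase gives way to a continuum of solvent? Acetonitrile is tried in two models. At B3LYP-D3(BJ)/def2-SVP, in electronic energy, a conductor-like polarizable continuum model of acetonitrile in place of the gas phase moves the barrier, counted from the reactant at its lowest located minimum, by 0.9 kcal/mol: the two values count as about the same. Next, at B3LYP-D3(BJ)/def2-SVP, in electronic energy, the SMD (solvation model based on density) continuum model of acetonitrile in place of the gas phase lowers the barrier, counted from the reactant at its lowest located minimum, by 1.3 kcal/mol. Toluene is tried in the same two. At B3LYP-D3(BJ)/def2-SVP, in electronic energy, a conductor-like polarizable continuum model of toluene in place of the gas phase moves the barrier, counted from the reactant at its lowest located minimum, by 0.4 kcal/mol: the two values count as about the same. Next, at B3LYP-D3(BJ)/def2-SVP, in electronic energy, the SMD (solvation model based on density) continuum model of toluene in place of the gas phase moves the barrier, counted from the reactant at its lowest located minimum, by 0.6 kcal/mol: the two values count as about the same.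

One question remains: where does the step lead? The step shows a -11.0 kcal/mol reaction energy at B3LYP-D3(BJ)/def2-SVP in the gas phase, in electronic energy, between the minima at the two ends of the path. The closure shows a -17.3 kcal/mol reaction energy at ωB97M-V/def2-TZVP//B3LYP-D3(BJ)/def2-SVP in the gas phase, in electronic energy, between the minima at the two ends of the path.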